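The discussion of this case starts from the charge pattern of the reactant `C[N+:4](C)([O-:9])[CH2:6][CH2:7]C#N`. At the geometry level the calculation gives an IAO charge of -0.70 e on O9 at the reactant end of the path and an IAO charge of 0.28 e on N4. The hydrogen to be moved carries an IAO charge of 0.21 e on H7, and its carbon bears an IAO charge of -0.30 e on C7.

The drawn structures fix what has to happen. O9 is bonded to N4, N4 to C6, C6 to C7, and C7 holds both H7 and the cyano group. To reach `CN(C)O` and `C=CC#N`, H7-O9 forms, H7-C7 breaks and C6-N4 breaks, while C7-C6 rises to a double bond. The five reacting atoms close a ring at the saddle point. Two questions are left open by the drawing. Does the hydrogen move while the amine fragment is still attached, or do all changes run at one pace? And where between the two ends does the saddle point lie?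

The geometry is the natural place to begin, and the saddle point shows H7-O9 at 1.16 Å and H7-C7 at 1.49 Å and C6-N4 at 1.71 Å at the transition state. For reference, the path starts with H7-C7 at 1.11 Å at the reactant end of the path and C6-N4 at 1.53 Å. Lengths of different bond types are awkward to set against one another, and bond orders give a common scale. On that scale, H7-C7 has come 60% of the way from its reactant to its product Wiberg bond order at the transition state, and H7-O9 has come 59% of the way from its reactant to its product Wiberg bond order. For the bond to nitrogen, C6-N4 has come 25% of the way from its reactant to its product Wiberg bond order. The carbon-carbon link appears as C7-C6 with a Wiberg bond order (IAO basis) of 1.17. What becomes of the charge at the carbon giving up its hydrogen? The calculation gives an IAO charge of -0.42 e on C7, alongside an IAO charge of -0.50 e on O9.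

As for the sequence, along the path H7-C7 and H7-O9 change together, and along the path C6-N4 lags behind H7-C7. Even so, the path runs in one stage. On the position, this is a central transition state.

There remains the energy. All values refer to B3LYP-D3(BJ)/def2-SVP in the gas phase and are what this model gives, no claim beyond it being made. The step ends at a reaction energy of 1.3 kcal/mol in electronic energy between the minima at the two ends of the path. The climb to the saddle point comes out as a barrier of 11.8 kcal/mol in electronic energy.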